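What could the forecaster see, and what was hidden? It saw the drawn reactant `[H]/N=[CH:3]\[CH2:6][C:5]1(C)C[O:4]1`, the drawn product `[H]/N=[CH:3]\[O:4]C[C:5](C)=[CH2:6]`, the bonds that change, and what was asked. It saw no number of the calculation.

What do the drawings say? In the reactant C3 is the imine carbon, and it is bonded to the methylene carbon C6. C6 is bonded to C5, a ring carbon of the epoxide that also bears a methyl group, and O4 is the ring oxygen. Between reactant and product C3-C6 breaks, C5-O4 breaks and C3-O4 forms. In the product C3 is bonded to O4, and C5-C6 is drawn as a double bond. The four reacting atoms C3, C6, C5 and O4 make up a ring of four at the transition state.

How did the forecaster reason toward a barrier? The forecaster judged a four-centre shift of this kind to be electronically unfavourable under thermal conditions. It reasoned that C3 would have to bridge C6 and O4 while C5-O4 loosens, and it thought the imine would give little orbital help. The forecaster thought that opening the small ring and the methyl-bearing C5 would bring the barrier down somewhat. It expected positive character to develop on C5 as its bond to oxygen stretches. Even so, the forecaster expected a barrier above what a simple ring opening would need.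

What did it think of the geometry? The forecaster expected the new bond C3-O4 to be long at the transition state. It expected C5-O4 to be stretched but not yet gone. The forecaster reasoned that bond making and bond breaking would both be about equally advanced, and it expected a central transition state.

What does the saddle point look like in the calculation? The calculation gives C3-C6 at 1.82 Å and C5-O4 at 2.04 Å and C3-O4 at 1.87 Å at the transition state. On the two bonds to oxygen: C5-O4 at the transition state, 2.04 Å, is longer than C3-O4, 1.87 Å.

How far has each bond changed there? A word on the quantities comes before the answer: the charges are IAO charges and the bond orders are of Wiberg's kind, in the IAO basis, at B3LYP-D3(BJ)/def2-SVP on the data set's geometries. On the bond shares at the saddle point: C3-C6 has made 42% of its change in bond order at the transition state, C5-O4 has made 74% of its change in bond order, and C3-O4 has made 40% of its change in bond order. The breaking of C5-O4 thus runs ahead of the making of C3-O4, whereas the forecaster had expected making and breaking to be about equally advanced. Over all of them, the three forming and breaking bonds have made 52% of their change in bond order on average. The calculation also gives C5-C6 with a bond order of 1.29. The ends of the opening epoxide bond carry a charge of 0.19 e on C5 and a charge of -0.52 e on O4.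

How high is the barrier? The convention comes before any energy: unless something else is named, an energy here is an electronic energy at B3LYP-D3/TZVP in the gas phase, and a barrier is counted from the reactant as the data set optimised it on its own. The RGD1 data set reports no path followed from this saddle point at a DFT level; it assigned the saddle point to this reaction with a trained classifier; the energies, at B3LYP-D3/TZVP, are the set's own, and the bond orders and charges are ours, at B3LYP-D3(BJ)/def2-SVP on the set's geometries. The data set lists this step in the opposite direction: the side told here as the reactant is the one that it lists as the product, and the barrier told here is counted from the data set's own energies of the saddle point and of that side. For the step as told here the calculation gives a 60.4 kcal/mol barrier in electronic energy at B3LYP-D3/TZVP in the gas phase (above the reactant as the data set optimised it on its own). For the two sides it gives a reaction energy in electronic energy at B3LYP-D3/TZVP in the gas phase (between the molecules of the two sides, each as the data set optimised it on its own) that comes to -13.4 kcal/mol. For the way back it gives a 73.8 kcal/mol reverse barrier in electronic energy at B3LYP-D3/TZVP in the gas phase (above the product as the data set optimised it on its own).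

What became of each item of the forecast? On the barrier: the blind forecast of 47.0 kcal/mol for the barrier in electronic energy at B3LYP-D3/TZVP in the gas phase (above the reactant as the data set optimised it on its own) came out 13.4 kcal/mol too low. On the epoxide bond: the blind forecast of 1.95 Å for C5-O4 at the transition state came out 0.09 Å too short, which counts as a hit. On the new bond to oxygen: the forecast of 2.05 Å for C3-O4 came out 0.18 Å too long. On the position of the saddle point: the blind forecast that the transition state would be central holds: the transition state is central.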